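`FC(F)[C:1]#[N+:6][S-:5].COC(=O)[C:9](SC)=[CH2:2]`

Let us start at the board with what is drawn. C1 carries a difluoromethyl group and a triple bond to N6, N6 is bonded to S5, and on the other molecule C9 carries an ester group and a methylthio group, while C2 is a bare methylene end: `FC(F)[C:1]#[N+:6][S-:5].COC(=O)[C:9](SC)=[CH2:2]>>COC(=O)[C@:9]1(SC)[C:1](C(F)F)=[N:6][S:5][CH2:2]1`. Partner A is `FC(F)[C:1]#[N+:6][S-:5]`, which bears C1, S5 and N6, and partner B is `[CH2:2]=[C:9](SC)C(=O)OC`, which bears C2 and C9. As drawn, from left to right, this step is a 1,3-dipolar cycloaddition of a nitrile sulfide to an alkene.

Now we read the changes off the drawing. Two bonds have to form, C1-C9 and S5-C2. C9-C2 drops to a single bond, and C1-N6 goes from the triple bond on the left to the double bond on the right. The product is drawn with a ring of five atoms, and C9 ends up with four substituents, one of them the ester group.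

What should happen as these two molecules meet? The forecaster reasoned that the ester group would place the largest electrophilic character on C2. It reasoned that the sulfur end would be the soft, nucleophilic terminus, so the strongest early interaction should be between S5 and C2. The forecaster expected C1-C9 to trail at the carbon that would become quaternary, and it expected S5-C2 to be further along at the transition state. It expected S5-C2 to be long in absolute distance since sulfur bonds would be long, and it expected C1-C9 to be somewhat shorter. The forecaster thought that conjugation would persist at C9 through the transition state, with the ester carbonyl turned s-trans to the reacting C9-C2 double bond, and it expected this to keep the barrier down.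

Let us go to the saddle point. The optimised structure has C1-C9 at 2.29 Å and S5-C2 at 2.57 Å at the transition state. For the carbon-carbon contact, the forecast of 2.42 Å for C1-C9 was 0.13 Å too long, which counts as a hit. The forecast of 2.48 Å for S5-C2 was 0.09 Å too short, which counts as a hit. In the finished ring we find C1-C9 at 1.54 Å at the product end of the path and S5-C2 at 1.85 Å.

We need a scale for the bonds, and for that, bond orders are Wiberg bond orders in the IAO basis and charges are IAO charges, at B3LYP-D3(BJ)/def2-SVP. How far has each forming bond come? C1-C9 stands at 25% of its change in bond order at the transition state, and S5-C2 stands at 34% of its change in bond order. The blind forecast that S5-C2 would be further along than C1-C9 at the transition state has the numbers leaning in its favour: they put S5-C2 ahead, though not by enough on every measure for a firm call. The two bonds that were drawn as multiple bonds show a C1-N6 bond order of 2.20 at the transition state and a C9-C2 bond order of 1.54.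

Where on the path are we standing? On average the two forming bonds stand at 30% of their change in bond order, and the saddle point is early. The structure has a single imaginary frequency of 331i cm-1, and the path runs in one stage.

Which partner gives electrons on the way up? Partner A has given up 0.10 e of charge at the transition state, and partner B has taken up 0.10 e of charge at the transition state.

That leaves the energies, and here energies are given in electronic energy with zero-point energy at ωB97X-D/def2-TZVP//B3LYP-D3(BJ)/def2-SVP in the gas phase, unless something else is named, and a barrier is counted from the complex of the two partners. For this step the calculation gives a 12.8 kcal/mol barrier in electronic energy with zero-point energy above the complex of the two partners at ωB97X-D/def2-TZVP//B3LYP-D3(BJ)/def2-SVP in the gas phase. The blind forecast of 12.5 kcal/mol for the barrier in electronic energy with zero-point energy above the complex of the two partners at ωB97X-D/def2-TZVP//B3LYP-D3(BJ)/def2-SVP in the gas phase was 0.3 kcal/mol too low, which counts as a hit. The step ends with a reaction energy of -38.3 kcal/mol in electronic energy with zero-point energy between the minima at the two ends of the path at ωB97X-D/def2-TZVP//B3LYP-D3(BJ)/def2-SVP in the gas phase.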